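`Cc1ccc2c(c1)[C:4](=[O:3])C[C@H](c1ccco1)O2.[RuH:6]<-1<-2<-3<-4<-56(<-[NH2:1]CC[N]6S(=O)(=O)c6ccc(cc6)C)<-[c]6([cH]5[c]4([cH]3[c]1([cH]62)C)C)C`

The benzene ring with its methyl group, the furan ring and the ring ligand on Ru6 stay as they are on both sides of this step, in which a chromanone ketone meets a ruthenium hydride: `Cc1ccc2c(c1)[C:4](=[O:3])C[C@H](c1ccco1)O2.[RuH:6]<-1<-2<-3<-4<-56(<-[NH2:1]CC[N]6S(=O)(=O)c6ccc(cc6)C)<-[c]6([cH]5[c]4([cH]3[c]1([cH]62)C)C)C>>Cc1ccc2c(c1)[C@H:4]([OH:3])C[C@H](c1ccco1)O2.[Ru:6]1<-2<-3<-4<-5<-6(<-[c]7(C)[cH]2[c]3([cH]6[c]5(C)[cH]74)C)[NH:1]CC[N]1S(c1ccc(cc1)C)(=O)=O`

What happens here is the reduction of a carbonyl group by a ruthenium hydride and the amine bound beside it. Arrows in the drawing mark atoms through which ligands lend electrons to the metal, and arrows from neighbouring carbons stand for one side-on hold. The ligands of Ru6 at the start include mesitylene and a tosylated ethylenediamine. Both energies and geometries rest on OrbMol v2, which is a neural network potential. At the start and at the end the two drawn molecules lie together as a single complex. In the drawing C4-H6 and O3-H1 form while Ru6-H6 and N1-H1 break.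

The forecaster was given the drawing, the kind of step, the method and a note on the starting form, and no number. The forecaster reasoned that both hydrogens shift in one concerted but uneven event through a ring of Ru6, H6, C4, O3, H1 and N1, with the hydride leading toward the electrophilic C4 and the proton on N1 following late, serving at first as a hydrogen-bond donor to O3. It judged the ketone a poor acceptor, its carbonyl conjugated with the fused arene and further fed by the ring oxygen ortho to the carbonyl-bearing carbon, which should raise the barrier a little against a simple aryl ketone. It reasoned that other features offset this: the electron-rich mesitylene and the metal make H6 strongly hydridic, the aromatic ring on C4 gains an edge-to-face contact with the ring ligand, and the sulfonyl group acidifies H1 and stabilises the developing amido nitrogen. From a hydrogen-bonded start it expected a modest barrier. It judged the step slightly uphill, with lost carbonyl conjugation and an electron-poor metal outweighing the stabilisation of the product by nitrogen donation, the sulfonyl group and perhaps a hydrogen bond from the new hydroxyl to the amido nitrogen. It placed the saddle point central to slightly late for hydride transfer, with C4-H6 still long and Ru6-H6 stretched only a little beyond a normal hydride bond.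

OrbMol v2 imitates ωB97M-V/def2-TZVPD; a small network trained at this level on like steps corrected the electronic energies. The electronic energies include no zero-point energy, and a hydrogen moves in this step. Counting starts at the starting form, with gas-phase electronic energy. The path passes over a saddle point 17.9 kcal/mol above the start. The start is one located arrangement of the partners, in one conformer, which need not be the lowest. Counted from the start, the final form is 6.4 kcal/mol higher, which leaves a barrier of 11.5 kcal/mol for the way back.

C4-H6 stands at 1.34 Å in the transition state, and Ru6-H6 measures 1.85 Å in the transition structure. O3-H1 is 1.56 Å at the transition state, and N1-H1 reads 1.06 Å at the saddle. O3-C4 reads 1.29 Å at the transition state, while Ru6-N1 is 2.12 Å at the saddle. The angle Ru6-H6-C4 measures 149° in the transition state, and the angle N1-H1-O3 measures 162° in the transition state. The aromatic ring on C4 faces the ring ligand of Ru6, and the opposite arrangement was not computed. No bond lengths are given for the start and the end, as too few were checked. The path runs through to the alcohol, and it is less sure that no ion pair, with the hydride alone moved, lies on the way behind a saddle point of its own.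

The guess for the barrier, 11.0 kcal/mol, lay 6.9 kcal/mol too low. The guess for the end minus the start, 3.0 kcal/mol, proved 3.4 kcal/mol too low. For C4-H6 at the saddle the forecast stood at 1.55 Å, 0.21 Å too long. The forecast of 1.74 Å for Ru6-H6 at the saddle lay 0.11 Å too short.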